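For the rearrangement of `C=CCSC(=C)C(=O)OC(C)(C)C`, which of the two ring shapes at the transition state, chair or boat, gives the lower barrier, and in what do the two transition states differ?

The reaction as drawn is `CC(C)(C)OC(=O)[C:2]([S:3][CH2:5][CH:8]=[CH2:6])=[CH2:4]>>CC(C)(C)OC(=O)[C:2](=[S:3])[CH2:4][CH2:6][CH:8]=[CH2:5]`. C2 carries the tert-butyl ester group through its carbonyl carbon, the methylene end C4 by a double bond, and S3 by a single bond. S3 is joined to the allyl chain at its methylene carbon C5; C5 is bonded to C8, and C8 is double-bonded to the methylene end C6. The ester group is the one substituent on the atoms S3, C2, C4, C6, C8 and C5.

C4-C6 forms and S3-C5 breaks. C2-S3 rises to a double bond, C5-C8 rises to a double bond, C4-C2 drops to a single bond and C8-C6 drops to a single bond. The product `[CH2:5]=[CH:8][CH2:6][CH2:4][C:2](=[S:3])C(=O)OC(C)(C)C` has S3 double-bonded to C2 and a terminal double bond between C8 and C5.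

Both paths make and break the same bonds and lead to the same product. They go by two names, chair and boat: the six atoms S3, C2, C4, C6, C8 and C5 form a ring at the transition state, and at the saddle point they lie roughly as in the chair or the boat form of cyclohexane.

The forecaster reasoned that the boat would suffer from repulsion between the filled orbitals of the two allylic halves and from eclipsed hydrogens on the ring. The chair should stagger these hydrogens. The forecaster reasoned that the long bonds and soft angles at sulfur would loosen the ring. The boat should then relieve part of its eclipsing. The penalty for the boat should be reduced from that of an all-carbon ring and should stay above zero. The forecaster judged that the ester group on C2 would only slightly disfavour the boat. The forecaster judged that no other substituent on the reacting carbons would invert the preference for the chair. The forecaster expected that the chair would lie below the boat by a reduced gap.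

The setting, unless another is named: electronic energy, ωB97M-V/def2-TZVP//B3LYP-D3(BJ)/def2-SVP, the gas phase, with a barrier measured from the reactant at its lowest located minimum. The blind forecast that the chair path would have the lower barrier holds: the barrier in electronic energy above the reactant at its lowest located minimum at ωB97M-V/def2-TZVP//B3LYP-D3(BJ)/def2-SVP in the gas phase on the boat path, 31.9 kcal/mol, is higher than that on the chair path, 23.8 kcal/mol. On the size of the gap, the blind forecast of 3.0 kcal/mol for the gap by which the chair path would lie below the other, both barriers taken in electronic energy above the reactant at its lowest located minimum at ωB97M-V/def2-TZVP//B3LYP-D3(BJ)/def2-SVP in the gas phase, came out 5.1 kcal/mol too small.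

In the calculation, the chair path is favoured over the boat path, of the paths computed, and the barrier in electronic energy above the reactant at its lowest located minimum at ωB97M-V/def2-TZVP//B3LYP-D3(BJ)/def2-SVP in the gas phase of the chair path lies 8.1 kcal/mol below that of the boat path. The calculation also has a second pair of barriers: the barrier in electronic energy above the reactant at its lowest located minimum at B3LYP-D3(BJ)/def2-SVP in the gas phase on the chair path, 18.6 kcal/mol, is lower than that on the boat path, 24.9 kcal/mol. Between the same two end structures, the reaction energy in electronic energy between the reactant and the product, each at its lowest located minimum at ωB97M-V/def2-TZVP//B3LYP-D3(BJ)/def2-SVP in the gas phase on the boat path, -0.3 kcal/mol, and that on the chair path, -0.3 kcal/mol, are about the same.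

By bond order is meant the Wiberg bond order in the IAO basis, by charge the IAO charge, at B3LYP-D3(BJ)/def2-SVP. Along the path, the transition state is central in both paths. For the forming bond, the share of its change in bond order that C4-C6 has made at the boat transition state, 40%, is smaller than that at the chair transition state, 50%. For the breaking bond, the share of its change in bond order that S3-C5 has made at the boat transition state, 57%, is larger than that at the chair transition state, 47%.

Now the charges. The two paths are about the same in the charge on C5 and the charge on C6, all at the transition state. The transition states show C4 with a charge of -0.22 e at the chair transition state and C4 with a charge of -0.24 e at the boat transition state. At sulfur, the charge on S3 at the boat transition state, -0.02 e, is more negative than that at the chair transition state, 0.03 e.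

Does the charge on S3 at the transition state go along with the barrier in this pair?

In this pair the lower barrier in electronic energy above the reactant at its lowest located minimum at ωB97M-V/def2-TZVP//B3LYP-D3(BJ)/def2-SVP in the gas phase goes with the more positive charge on S3 at the transition state.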